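Let us begin with what the board shows: `O=[N+]([O-])/[CH:2]=[CH:8]/[CH:4]=[CH2:6].c1cc(C[CH:7]=[O:9])co1>>O=[N+]([O-])[C@@H:2]1[CH:8]=[CH:4][CH2:6][O:9][C@@H:7]1Cc1ccoc1`. The nitro group sits directly on C2, at one end of the four-carbon chain, and C8 next to it carries only hydrogen. At the other end of that chain stands C6, a methylene end with no substituent. On the other molecule, C7 is the aldehyde carbon, doubly bonded to O9, and a methylene group ties C7 to a furan ring. Partner A is `[CH2:6]=[CH:4]/[CH:8]=[CH:2]/[N+](=O)[O-]`, which bears C2, C4, C6 and C8, and partner B is `[O:9]=[CH:7]Cc1ccoc1`, which bears C7 and O9. The step drawn here, read from left to right, is a hetero-Diels-Alder reaction of a diene with a heterodienophile.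

Let us write out what has to change. Two bonds form, C2-C7 and C6-O9, and they close a ring of six atoms that also holds C8 and C4. C7-O9 drops to a single bond. C2-C8 and C4-C6 drop to single bonds as well, and C8-C4 rises to a double bond. In the product, C2 keeps the nitro group and C7 keeps the arm to the furan ring. The path we follow is the endo one.

What would a forecaster expect from the structures alone? The forecaster reasoned that the pull of the nitro group would be felt most strongly at C6 and that C2 would not be electrophilic. The forecaster expected O9 to reach for C6 and C2 to close onto C7 only then. The forecaster concluded that C6-O9 should be further along at the transition state and that C2-C7 should be considerably longer. The forecaster reasoned that a plain aldehyde would offer no activation beyond its own carbonyl and that the loss of translational and rotational freedom would push the free-energy barrier up.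

Now we go to the transition state. The optimised structure has lengths of 2.13 Å for C2-C7 and 1.93 Å for C6-O9 at the transition state. For the carbon-carbon contact, the forecast of 2.50 Å for C2-C7 came out 0.37 Å too long. The forecast of 1.95 Å for C6-O9 came out 0.02 Å too long, which counts as a hit.

How far has each bond come? Charges are IAO charges and bond orders are Wiberg bond orders in the IAO basis, at B3LYP-D3(BJ)/def2-SVP. The bond order of C2-C7 at the transition state, 0.40, and that of C6-O9, 0.41, are about the same. On average the two forming bonds stand at 42% of their change in bond order at the transition state, and the saddle point is central. What of the balance between the two forming bonds? The blind forecast that C6-O9 would be further along than C2-C7 at the transition state does not hold: C6-O9 and C2-C7 are about equally far along at the transition state. The structure has a synchronicity of 1.00 at the transition state. The saddle point carries a single imaginary frequency of 517i cm-1, and C2-C7 makes up 51% of the stretching of the two forming bonds in the imaginary mode. The path has a single stage.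

Which way does charge move between the partners? Partner A has given up 0.10 e of charge at the transition state, and partner B has taken up 0.10 e of charge at the transition state.

How high is the barrier? The setting, unless another is named: free energy (low modes after Grimme, 1 atm), ωB97M-V/def2-TZVP//B3LYP-D3(BJ)/def2-SVP, the gas phase, with a barrier measured from the separated molecules. The calculation gives a 38.6 kcal/mol barrier in free energy (low modes after Grimme, 1 atm) above the separated molecules at ωB97M-V/def2-TZVP//B3LYP-D3(BJ)/def2-SVP in the gas phase. The blind forecast of 33.0 kcal/mol for the barrier in free energy (low modes after Grimme, 1 atm) above the separated molecules at ωB97M-V/def2-TZVP//B3LYP-D3(BJ)/def2-SVP in the gas phase came out 5.6 kcal/mol too low.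

What does it cost to bend each partner into shape? The electronic distortion energy of partner A at B3LYP-D3(BJ)/def2-SVP in the gas phase, 28.1 kcal/mol, is larger than that of partner B, 12.7 kcal/mol. Against that stands an electronic interaction energy of -25.6 kcal/mol between the two distorted partners at the transition state at B3LYP-D3(BJ)/def2-SVP in the gas phase.

Where does the step end? We arrive at a reaction energy of -7.6 kcal/mol in free energy (low modes after Grimme, 1 atm) between the separate, relaxed molecules of the two sides at ωB97M-V/def2-TZVP//B3LYP-D3(BJ)/def2-SVP in the gas phase.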